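On seeing `[H]/N=C/C1[O:3][CH:4]([CH3:7])[O:9]1`, the forecaster thought of a loss of methane from one carbon. H4 and the methyl carbon C7 both sit on C4, the ring carbon between O3 and O9. In the products `[H]/N=C/C1[O+:3]=[C-:4][O:9]1` and `[CH4:7]`, C4-H4 breaks, C4-C7 breaks, and C7-H4 forms. The three reacting atoms make a ring of three at the saddle point.

What has to be known to guess the cost? The forecaster reasoned that two bonds to C4 are given up while a single bond in methane is won. It reasoned that the lone pairs of the two ring oxygens should give back part of the difference, so it expected the reaction to cost much energy. The forecaster concluded that the barrier should be very high. The forecaster inferred that the transition state should look like the products, and it judged it late. It pictured H4 as a bridge held about equally by C4 and C7, with C4-H4 expected to be substantially stretched and C7-H4 expected to be close to made.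

Which distances does the saddle point have? The calculation gives lengths of 1.64 Å for C7-H4 and 1.12 Å for C4-H4 and 2.26 Å for C4-C7 at the transition state. The hydrogen is the atom to ask about next: C4-H4 at the transition state, 1.12 Å, is shorter than C7-H4, 1.64 Å.

Distances alone leave open how much bonding remains, and for that a measure must be fixed: the charges are IAO charges and the bond orders are of Wiberg's kind, in the IAO basis, at B3LYP-D3(BJ)/def2-SVP on the data set's geometries. On how far each bond has come: C7-H4 stands at 15% of its change in bond order at the transition state, and C4-H4 stands at 17% of its change in bond order. For the carbon-carbon bond, C4-C7 stands at 36% of its change in bond order. The calculation also finds that at the transition state, C4-C7 is further along than C4-H4, and that at the transition state, C4-C7 is further along than C7-H4. What of the three as a group? The calculation says that on average the three forming and breaking bonds stand at 23% of their change in bond order at the transition state, and it gives a synchronicity of 0.70 at the transition state. What do the ring oxygens hold at that point? The calculation gives a C4-O3 bond order of 1.06 at the transition state and a C4-O9 bond order of 1.06. Where does the charge sit? The calculation puts C7 with a charge of -0.55 e, H4 with a charge of 0.22 e and C4 with a charge of 0.17 e.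

Now the energies, and the convention comes before any of them: the level is B3LYP-D3/TZVP in the gas phase and the energies are given in electronic energy, unless something else is named; a barrier is counted from the reactant as the data set optimised it on its own. The energies are the RGD1 data set's own, at B3LYP-D3/TZVP; the set assigned the saddle point to this reaction with a trained classifier and reports no path followed from it at a DFT level; bond orders and charges are ours, at B3LYP-D3(BJ)/def2-SVP on the data set's geometries. How high is the climb? The calculation gives an 84.3 kcal/mol barrier in electronic energy at B3LYP-D3/TZVP in the gas phase (above the reactant as the data set optimised it on its own). How do the two sides compare? The calculation gives a reaction energy of 43.9 kcal/mol in electronic energy at B3LYP-D3/TZVP in the gas phase (between the molecules of the two sides, each as the data set optimised it on its own). For the way back it gives a reverse barrier of 40.4 kcal/mol in electronic energy at B3LYP-D3/TZVP in the gas phase (above the separate products, each as the data set optimised it on its own).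

The guesses can now be taken one at a time. On the height: the blind forecast of 80.0 kcal/mol for the barrier in electronic energy at B3LYP-D3/TZVP in the gas phase (above the reactant as the data set optimised it on its own) came out 4.3 kcal/mol too low. On the new bond to hydrogen: the blind forecast of 1.42 Å for C7-H4 at the transition state came out 0.22 Å too short. On the old bond to hydrogen: the forecast of 1.42 Å for C4-H4 came out 0.30 Å too long. On the look of the saddle point: the blind forecast that the transition state would be late does not hold: the saddle point is early.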